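`CC[C:4](C)=[N+:3]=[N-:5].N#CC[C:1]#[CH:8]`

The diazo carbon C4 of `CC[C:4](C)=[N+:3]=[N-:5]` bears a methyl group and an ethyl group and is double-bonded to N3, which carries the formal positive charge, while the terminal N5 carries the formal negative charge. In the alkyne `N#CC[C:1]#[CH:8]`, C1 bears the cyanomethyl group and C8 bears only a hydrogen. These two molecules can join in two ways, and two bonds form on each.

The path named substituted carbon at nitrogen is drawn `CC[C:4](C)=[N+:3]=[N-:5].N#CC[C:1]#[CH:8]>>CC[C@:4]1(C)[N:3]=[N:5][C:1](CC#N)=[CH:8]1`: C4-C8 forms and N5-C1 forms. The path named substituted carbon at carbon is drawn `CC[C:4](C)=[N+:3]=[N-:5].N#CC[C:1]#[CH:8]>>CC[C@:4]1(C)[N:3]=[N:5][CH:8]=[C:1]1CC#N`: C4-C1 forms and N5-C8 forms. On both, C4-N3 drops to a single bond, and the triple bond between C1 and C8 ends as a ring double bond. Each product is a ring of five atoms. In `CC[C@@:4]1(C)[CH:8]=[C:1](CC#N)[N:5]=[N:3]1` the quaternary ring carbon C4 is bonded to C8, and C1 with its cyanomethyl group is bonded to N5. In `CC[C@:4]1(C)[N:3]=[N:5][CH:8]=[C:1]1CC#N` C4 is bonded directly to C1, and C8 is bonded to N5.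

From these structures the forecaster reasoned that C4 would be the nucleophilic end of the diazo partner. It reasoned that the cyanomethyl group would draw density from C1 and leave C8 with the larger share of the empty orbital. The forecaster judged that C4 should therefore bond to C8 and N5 to C1. It argued that C4 with its two alkyl groups should stay away from the substituted C1. The forecaster expected that the substituted carbon at nitrogen path would have the lower barrier. It thought that the two effects would add and not compete, and that they would set the gap between the two barriers.

The setting, unless another is named: electronic energy, ωB97M-V/def2-TZVP//B3LYP-D3(BJ)/def2-SVP, the gas phase, with a barrier measured from the separated molecules. On the order of the two barriers, the blind forecast that the substituted carbon at nitrogen path would have the lower barrier holds: the barrier in electronic energy above the separated molecules at ωB97M-V/def2-TZVP//B3LYP-D3(BJ)/def2-SVP in the gas phase on the substituted carbon at carbon path, 11.6 kcal/mol, is higher than that on the substituted carbon at nitrogen path, 8.7 kcal/mol. The blind forecast of 3.0 kcal/mol for the gap by which the substituted carbon at nitrogen path would lie below the other, both barriers taken in electronic energy above the separated molecules at ωB97M-V/def2-TZVP//B3LYP-D3(BJ)/def2-SVP in the gas phase, came out 0.1 kcal/mol too large, which counts as a hit.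

Next come the two saddle points, and on both paths the reacting atoms there form a ring of five atoms. The bond orders are of Wiberg's kind, in the IAO basis, at B3LYP-D3(BJ)/def2-SVP. The substituted carbon at nitrogen path has 2.25 Å for C4-C8 and 2.39 Å for N5-C1 at the transition state of the substituted carbon at nitrogen path. C4-C8 stands at 27% of its change in bond order, and N5-C1 stands at 19% of its change in bond order. The substituted carbon at carbon path has 2.33 Å for C4-C1 and 2.28 Å for N5-C8 at the transition state of the substituted carbon at carbon path. C4-C1 stands at 27% of its change in bond order, and N5-C8 stands at 23% of its change in bond order. As for the position along the path, the transition state is early in both paths.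

Between the two rival saddle points, the substituted carbon at nitrogen path is favoured over the substituted carbon at carbon path, of the paths computed. In numbers, the barrier in electronic energy above the separated molecules at ωB97M-V/def2-TZVP//B3LYP-D3(BJ)/def2-SVP in the gas phase of the substituted carbon at nitrogen path lies 2.9 kcal/mol below that of the substituted carbon at carbon path.

The two ring products have their own energies relative to the starting molecules. The reaction energy in electronic energy between the separate, relaxed molecules of the two sides at ωB97M-V/def2-TZVP//B3LYP-D3(BJ)/def2-SVP in the gas phase on the substituted carbon at nitrogen path, -64.3 kcal/mol, is lower than that on the substituted carbon at carbon path, -62.8 kcal/mol.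

The same two transition states also have barriers from the method that supplied their geometries. The barrier in electronic energy above the separated molecules at B3LYP-D3(BJ)/def2-SVP in the gas phase on the substituted carbon at nitrogen path, 5.7 kcal/mol, is lower than that on the substituted carbon at carbon path, 8.2 kcal/mol.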